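Which bonds have to be made and which broken here, and between which labelled atoms? Read them off the reaction as drawn: `COC(=O)[C:8]1=[C:9](c2cccc(F)c2)[N:10](C)[C:2](=[O:6])[C:3]1=[O:1]>>COC(=O)[C:8](/[C:9](c1cccc(F)c1)=[N:10]/C)=[C:3]=[O:1].[C-:2]#[O+:6]`. As drawn, from left to right, this step is a loss of carbon monoxide from a pyrrole-2,3-dione to an imidoylketene.

Start with the reactant, `COC(=O)[C:8]1=[C:9](c2cccc(F)c2)[N:10](C)[C:2](=[O:6])[C:3]1=[O:1]`. Its central ring has five atoms: N10, C2, C3, C8 and C9. What sits on each of them? N10 carries a methyl group. C2 carries O6 and C3 carries O1, each as a carbonyl oxygen, and these two carbonyl carbons are bonded to each other through C2-C3. C8 and C9 share the double bond of the ring. C8 carries the methyl ester group, and C9 carries a meta-fluorophenyl group.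

What has to go? Two bonds break: N10-C2 and C2-C3. These are the two ring bonds that hold C2, and with both of them lost, C2 leaves the ring with O6 attached. That pair is the carbon monoxide, `[C-:2]#[O+:6]`, where C2-O6 is drawn as a triple bond, with a formal negative charge on C2 and a formal positive charge on O6.

Does any new bond join two atoms that were apart in the reactant? No: each remaining change lies between atoms that are already bonded. In the other product, `C/[N:10]=[C:9](/[C:8](=[C:3]=[O:1])C(=O)OC)c1cccc(F)c1`, the five-membered ring is gone. C3-C8 rises to a double bond, and with O1 on C3 this makes the ketene end of the chain. C8-C9 drops to a single bond. N10-C9 rises to a double bond, and N10 bears its methyl group as the imine nitrogen.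

The geometries come from B3LYP-D3(BJ)/def2-SVP; the barriers, electronic energies in the gas phase, count from the reactant at its lowest located minimum.

This step's barrier is 45.4 kcal/mol at B3LYP-D3(BJ)/def2-SVP and 40.2 kcal/mol at B3LYP-D3(BJ)/def2-TZVP: it moves by -5.2 kcal/mol.

The 84 steps of its class computed alike show -4.9 kcal/mol in the median for that change, eight of ten between -5.8 kcal/mol and -4.6 kcal/mol: this step lies inside that span.

In eight of ten or more of these steps the class's median, added to the barrier at B3LYP-D3(BJ)/def2-SVP, gave the barrier at B3LYP-D3(BJ)/def2-TZVP to within 0.9 kcal/mol: on a next step of the class computed alike allow for that much.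

For this step too the sum came within the allowance: 40.5 kcal/mol, 0.3 kcal/mol from its barrier at B3LYP-D3(BJ)/def2-TZVP.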